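Let us put the step on the board and look at it for a while: `[CH2:4]=[CH2:6].C1CCC([C:1](=[O:7])[O:8][OH:10])C1>>[CH2:4]1[CH2:6][O:10]1.C1CCC([C:1]([OH:7])=[O:8])C1`. On seeing these structures, the forecaster thought of an electrophilic oxygen that would attack a nucleophilic pi bond. The step drawn here, read from left to right, is an epoxidation of an alkene by a peracid (the Prilezhaev reaction). For the atoms we keep the drawn labels, and partner A is `[CH2:4]=[CH2:6]`, which bears C4 and C6, and partner B is `[O:7]=[C:1]([O:8][OH:10])C1CCCC1`, which bears C1, H10, O7, O8 and O10.

Let us read the drawing before anything else. O10 stands at the end of the peroxide chain, bonded to O8 and carrying H10. O8 is bonded to C1, and O7 is the carbonyl oxygen on C1. Going across to the right side, C4-O10 and C6-O10 form, O10-O8 and O10-H10 break, and H10-O7 forms. C4-C6 drops to a single bond, O8-C1 rises to a double bond, and C1-O7 drops to a single bond.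

The forecaster reasoned that ethylene would bring no donor group to the attack. It thought the cyclopentyl ring should have only a small effect on the barrier. It guessed a figure for the barrier above the separated molecules from these two thoughts. The forecaster pictured H10 in the free peracid as already held close to O7. It expected O10-H10 to stay essentially a covalent bond at the saddle point, only modestly lengthened. It expected H10-O7 to remain a strong contact there. The forecaster concluded that the saddle point would be early because the forming carbon-oxygen bonds would still be long and the proton would have barely moved.

Now we turn to the calculation, one question at a time: how high the climb is, what it costs the partners, where the atoms stand, and what the bonds look like there. As our convention, the level is ωB97M-V/def2-TZVP//B3LYP-D3(BJ)/def2-SVP in the gas phase, the energies are given in electronic energy and a barrier is counted from the separated molecules, unless something else is named. We begin the climb with a barrier that comes to 16.0 kcal/mol above the separated molecules, in electronic energy at B3LYP-D3(BJ)/def2-SVP in the gas phase. The value we carry forward is a barrier that comes to 26.8 kcal/mol above the separated molecules, in electronic energy at ωB97M-V/def2-TZVP//B3LYP-D3(BJ)/def2-SVP in the gas phase. The blind forecast of 16.0 kcal/mol for the barrier in electronic energy above the separated molecules at ωB97M-V/def2-TZVP//B3LYP-D3(BJ)/def2-SVP in the gas phase turned out 10.8 kcal/mol too low. Across the whole step the calculation has a reaction energy of -47.4 kcal/mol between the separate, relaxed molecules of the two sides, in electronic energy at ωB97M-V/def2-TZVP//B3LYP-D3(BJ)/def2-SVP in the gas phase.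

What does it cost to bring each partner into shape? The electronic distortion energy of partner A at B3LYP-D3(BJ)/def2-SVP in the gas phase, 1.1 kcal/mol, is smaller than that of partner B, 28.7 kcal/mol. Between the two shapes stands an electronic interaction energy of -13.9 kcal/mol between the two distorted partners at the transition state at B3LYP-D3(BJ)/def2-SVP in the gas phase.

Let us go to the atoms, and take the proton on its donor side. The optimised structure starts from O10-H10 at 0.99 Å at the reactant end of the path and has O10-H10 at 1.02 Å at the transition state. The forecast of 1.02 Å for O10-H10 turned out exactly right, which counts as a hit. The receiving oxygen comes next, with H10-O7 at 1.00 Å at the product end of the path, set against H10-O7 at 1.57 Å at the transition state. The forecast of 1.60 Å for H10-O7 turned out 0.03 Å too long, which counts as a hit.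

On the two carbons, C4-O10 at the transition state, 2.02 Å, and C6-O10, 2.04 Å, are about the same. The peroxide link has O10-O8 at 1.43 Å at the reactant end of the path, set against O10-O8 at 1.86 Å at the transition state.

We move from lengths to bond orders, and the charges are IAO charges and the bond orders are of Wiberg's kind, in the IAO basis, at B3LYP-D3(BJ)/def2-SVP. On the carbons, C4-O10 has made 38% of its change in bond order at the transition state, and C6-O10 has made 37% of its change in bond order. In the peroxide link, O10-O8 has made 48% of its change in bond order. Around the proton, H10-O7 has made 19% of its change in bond order, and O10-H10 has made 15% of its change in bond order. On average the several forming and breaking bonds stand at 31% of their change in bond order. The same structure carries a synchronicity of 0.77 at the transition state. The path has a single stage. The blind forecast that the transition state would be early holds: the saddle point is early.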